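In `C[C:9]#[C:2]N(C)C` the alkyne carbon C2 carries a dimethylamino group and the alkyne carbon C9 carries a methyl group. In `[CH2:6]=[N+:5]=[N-:1]` the carbon end C6 carries two hydrogens, the terminal nitrogen is N1, and N5 stands between them. The step is drawn as `[CH2:6]=[N+:5]=[N-:1].CN(C)[C:2]#[C:9]C>>CN(C)[C:2]1=[C:9](C)[N:1]=[N:5][CH2:6]1`. The step drawn here, read from left to right, is a 1,3-dipolar cycloaddition of a diazo compound to an alkyne. The new bonds are C6-C2 and N1-C9, so a five-membered ring closes in the product, with the dimethylamino group on C2 and the methyl group on C9. In the drawing, C6-N5 drops to a single bond and C2-C9 changes from a triple to a double bond.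

At the saddle point the reacting atoms C6, C2, C9, N1 and N5 form a ring of five atoms. This saddle point and the minima on both sides were optimised at B3LYP-D3(BJ)/def2-SVP, and every other level here is a single point on those geometries. How high is the barrier at each level? What reaction energy does each level give? By how much does each barrier differ from the one at the level of the geometries?

Energies are given in electronic energy at B3LYP-D3(BJ)/def2-SVP in the gas phase and a barrier is counted from the complex of the two partners, unless something else is named. For this step, the calculation finds a barrier that comes to 23.4 kcal/mol in electronic energy above the complex of the two partners at B3LYP-D3(BJ)/def2-SVP in the gas phase. A change of basis set gives a barrier that comes to 21.5 kcal/mol in electronic energy above the complex of the two partners at B3LYP-D3(BJ)/6-31G(d)//B3LYP-D3(BJ)/def2-SVP in the gas phase. A change of both functional and basis set gives a barrier that comes to 24.5 kcal/mol in electronic energy above the complex of the two partners at ωB97M-V/def2-TZVP//B3LYP-D3(BJ)/def2-SVP in the gas phase.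

Now the two ends of the path. The structures optimised for the step have a -52.4 kcal/mol reaction energy in electronic energy between the minima at the two ends of the path at B3LYP-D3(BJ)/def2-SVP in the gas phase. The single point with the other basis set gives a -56.7 kcal/mol reaction energy in electronic energy between the minima at the two ends of the path at B3LYP-D3(BJ)/6-31G(d)//B3LYP-D3(BJ)/def2-SVP in the gas phase. The single point with the other functional gives a -55.8 kcal/mol reaction energy in electronic energy between the minima at the two ends of the path at ωB97M-V/def2-TZVP//B3LYP-D3(BJ)/def2-SVP in the gas phase.

What remains is the size and direction of each shift in the barrier. In electronic energy in the gas phase, the change from B3LYP-D3(BJ)/def2-SVP to B3LYP-D3(BJ)/6-31G(d)//B3LYP-D3(BJ)/def2-SVP lowers the barrier, counted from the complex of the two partners, by 1.9 kcal/mol. For the remaining single point, in electronic energy in the gas phase, the change from B3LYP-D3(BJ)/def2-SVP to ωB97M-V/def2-TZVP//B3LYP-D3(BJ)/def2-SVP raises the barrier, counted from the complex of the two partners, by 1.1 kcal/mol.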